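Which groups sit on the reacting atoms of `CC(C)[CH2:3][C:2]1([Se@:8](C)=[O:4])CCC1>>CC(C)[CH:3]=[C:2]1CCC1.C[Se:8][OH:4]`? C2 is a carbon of a four-membered ring, and beyond its two ring neighbours it carries selenium Se8 and the chain carbon C3. Se8 bears a methyl group and oxygen O4, drawn with a double bond. C3 is a methylene carbon that carries an isopropyl group and two hydrogens, one of them named H3.

The step drawn here, read from left to right, is a selenoxide syn elimination.

Which bonds change, and between which atoms? Oxygen O4 takes H3 from C3: H3-O4 forms and H3-C3 breaks. C2-Se8 breaks as well, which parts selenium from the ring carbon.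

What is new in the products? C3-C2 rises to a double bond in the hydrocarbon `CC(C)[CH:3]=[C:2]1CCC1`, where C3 bears the isopropyl group and one hydrogen. In the second product, `C[Se:8][OH:4]`, Se8-O4 drops to a single bond, and selenium bears the methyl group and a hydroxyl group made of O4 and the former H3.

The geometries come from B3LYP-D3(BJ)/def2-SVP; the barriers, electronic energies in the gas phase, count from the reactant at its lowest located minimum. This step's barrier reads 17.9 kcal/mol at B3LYP/def2-SVP and 19.8 kcal/mol at B3LYP-D3(BJ)/def2-SVP, a move by +1.9 kcal/mol. Computed alike, 151 steps of its class show a median move of +0.8 kcal/mol; eight of ten of those steps lie between +0.1 kcal/mol and +1.9 kcal/mol: this step lies at the upper edge of that span. The class's median move, +0.8 kcal/mol, is smaller than the allowance, so it is the allowance that counts; for a next step computed alike expect the barrier at B3LYP-D3(BJ)/def2-SVP within 1.1 kcal/mol of its barrier at B3LYP/def2-SVP plus the class's median: of the steps counted, eight of ten or more bear that out. Left as it stands, this step's 17.9 kcal/mol at B3LYP/def2-SVP lies 1.9 kcal/mol from its barrier at B3LYP-D3(BJ)/def2-SVP; after the median is added the sum, 18.7 kcal/mol, stands 1.1 kcal/mol away, within the allowance. The 151 steps counted include this step. This step's barrier is better taken from ωB97M-V/def2-TZVP, which on the same geometries gives 28.0 kcal/mol.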